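For this reaction, `COC(=O)[c:8]1[n:5][n:9][cH:10][n:1][n:6]1.CS[C:7]#[CH:2]>>COC(=O)[C@:8]12[N:5]=[N:9][C@H:10]([N:1]=[N:6]1)[C:7](SC)=[CH:2]2`, I keep seeing several barriers quoted for one saddle point: which of them is the barrier?

All of them can be correct, but let us begin with the bonds. C8-C2 and C10-C7 are the two that have to form: the alkyne carbons C2 and C7 bond to the ring carbons C8 and C10, which lie opposite each other in the six-membered ring. No bond is drawn as breaking. C2-C7, a triple bond in the alkyne, is drawn as a double bond in the product. Around the ring, N5-N9 and N6-N1 are drawn as double bonds in the product, while C8-N5, C8-N6, N9-C10 and N1-C10 are drawn single. C8 carries the ester group, and C7 carries the methylsulfanyl group. The product is bicyclic, with C2 and C7 as a bridge between C8 and C10.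

The step drawn here, read from left to right, is a Diels-Alder reaction of an azine with an alkyne.

One saddle point lies between these two ends. How high is it, in which kind of energy, and counted from where?

Let us fix the convention: what follows is electronic energy at ωB97M-V/def2-TZVP on geometries from B3LYP-D3(BJ)/def2-SVP in the gas phase, with each barrier counted from the separated molecules, wherever nothing else is named. The calculation gives a 13.5 kcal/mol barrier at ωB97M-V/def2-TZVP//B3LYP-D3(BJ)/def2-SVP in the gas phase, in electronic energy, above the separated molecules.

What happens once zero-point energy enters? Next comes a 14.3 kcal/mol barrier at ωB97M-V/def2-TZVP//B3LYP-D3(BJ)/def2-SVP in the gas phase, in electronic energy with zero-point energy, above the separated molecules.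

And enthalpy? The enthalpy of activation is the heat content of the saddle point minus that of the starting molecules, with vibrational and thermal terms included. The saddle point then shows a 13.8 kcal/mol barrier at ωB97M-V/def2-TZVP//B3LYP-D3(BJ)/def2-SVP in the gas phase, in enthalpy, above the separated molecules.

And free energy? Here the calculation arrives at a 27.0 kcal/mol barrier at ωB97M-V/def2-TZVP//B3LYP-D3(BJ)/def2-SVP in the gas phase, in free energy (harmonic, 1 atm), above the separated molecules.

What about the treatment of low modes? It brings a 27.8 kcal/mol barrier at ωB97M-V/def2-TZVP//B3LYP-D3(BJ)/def2-SVP in the gas phase, in free energy (low modes after Grimme, 1 atm), above the separated molecules.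

And the standard state? Here stand a 25.1 kcal/mol barrier at ωB97M-V/def2-TZVP//B3LYP-D3(BJ)/def2-SVP in the gas phase, in free energy (harmonic, 1 M), above the separated molecules and a 25.9 kcal/mol barrier at ωB97M-V/def2-TZVP//B3LYP-D3(BJ)/def2-SVP in the gas phase, in free energy (low modes after Grimme, 1 M), above the separated molecules.

Each of these counts from the separated molecules. The two partners also form a complex at the reactant end of the path, and that minimum is a starting point of its own. From it the calculation reports a 19.7 kcal/mol barrier at ωB97M-V/def2-TZVP//B3LYP-D3(BJ)/def2-SVP in the gas phase, in electronic energy, above the complex of the two partners. The free-energy count from that minimum comes to a 21.6 kcal/mol barrier at ωB97M-V/def2-TZVP//B3LYP-D3(BJ)/def2-SVP in the gas phase, in free energy (harmonic, 1 atm), above the complex of the two partners.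

How far apart do the two zeros lie? Counted from the complex of the two partners the barrier in electronic energy at B3LYP-D3(BJ)/def2-SVP in the gas phase is 9.0 kcal/mol higher than counted from the separated molecules. Keep basis-set superposition in mind: with a double-zeta basis, partners that sit close use each other's basis functions, so the complex and the saddle point both come out a few kcal/mol too low relative to the separated molecules.

Where does the step lead? The step has a reaction energy of -40.0 kcal/mol at ωB97M-V/def2-TZVP//B3LYP-D3(BJ)/def2-SVP in the gas phase, in electronic energy, between the minima at the two ends of the path. The same step has a reaction energy of -37.8 kcal/mol at B3LYP-D3(BJ)/def2-SVP in the gas phase, in electronic energy, between the minima at the two ends of the path.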